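Question: for the step `Br[C:8]#[N+:9][O-:1].N#CC[N:7]=[CH2:5]>>N#CC[N:7]1[C:8](Br)=[N:9][O:1][CH2:5]1`, which bonds are made and lost, and what stands at the reacting atoms? As drawn, from left to right, this step is a 1,3-dipolar cycloaddition of a nitrile oxide to an imine. Answer: two bonds form, C8-N7 and O1-C5, and no bond is lost entirely; C8-N9 drops from a triple to a double bond, and N7-C5 drops to a single bond. In the nitrile oxide, `[O-:1][N+:9]#[C:8]Br`, O1 carries the negative formal charge, N9 the positive one, and C8 carries bromine. In the imine, `[CH2:5]=[N:7]CC#N`, C5 is a methylene end double-bonded to N7, and N7 carries a cyanomethyl group. The product, `N#CC[N:7]1[CH2:5][O:1][N:9]=[C:8]1Br`, is one molecule without formal charges, built on a five-membered ring that runs N7, C8, N9, O1, C5.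

Electronic energies in the gas phase are used throughout; both levels are run on one set of geometries, from B3LYP-D3(BJ)/def2-SVP; by reaction energy is meant the difference between the separate, relaxed molecules of the two sides. At B3LYP-D3(BJ)/def2-SVP this step's reaction energy is -44.2 kcal/mol; at B3LYP-D3(BJ)/def2-TZVP it is -40.1 kcal/mol: the reaction energy shifts by +4.1 kcal/mol. Over 74 counted steps of this class, the median shift is +5.4 kcal/mol and eight of ten fall between +4.2 kcal/mol and +6.8 kcal/mol; this step is among those counted and lies under that span. For a further step in this class, the reaction energy at B3LYP-D3(BJ)/def2-TZVP is estimated as the one at B3LYP-D3(BJ)/def2-SVP plus 5.4 kcal/mol, usually to within 1.4 kcal/mol, as far as that span reaches from the median; the margin is on the shift between the two levels alone, not on how accurate either level is. Applied to this step, the rule turns -44.2 kcal/mol into -38.8 kcal/mol (plus 5.4 kcal/mol), against -40.1 kcal/mol at B3LYP-D3(BJ)/def2-TZVP; 1.3 kcal/mol apart, inside the margin; since the margin is the span's longer side, a step beyond the end nearer the median can still lie inside it.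

How often such an estimate holds was counted on some computed cases of the class; for further cases it may hold less often.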